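`O[CH:4]=[CH2:3].C[N:5]=[C:7]=[CH2:2]`

The hydroxyl group sits on C4 of `[CH2:3]=[CH:4]O`, and C3 next to it is a methylene end. In `[CH2:2]=[C:7]=[N:5]C` a methyl group sits on N5, C7 stands between N5 and C2, and C2 carries two hydrogens, one of them H2.

What has to change on the way to `[CH:2]#[C:7][N:5](C)[CH:4]([CH3:3])O`? C4-N5 forms and C3-H2 forms, while C2-H2 breaks. N5-C7 drops to a single bond, and so does C4-C3. C7-C2 is drawn as a triple bond in the product, where C3 has become a methyl group beside the hydroxyl group on C4.

Where was the saddle point of this step found? It and the minima on both sides were optimised at B3LYP-D3(BJ)/def2-SVP, and at the saddle point the reacting atoms C3, H2, C2, C7, N5 and C4 form a ring of six atoms. Every other level is a single point on those geometries.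

How high is the barrier at the geometry's own level? The level is B3LYP-D3(BJ)/def2-SVP in the gas phase and the energies are given in electronic energy, unless something else is named; a barrier is counted from the separated molecules. The step has a 37.5 kcal/mol barrier in electronic energy above the separated molecules at B3LYP-D3(BJ)/def2-SVP in the gas phase.

What does M06-2X/def2-TZVP give as a single point? The step there has a 44.5 kcal/mol barrier in electronic energy above the separated molecules at M06-2X/def2-TZVP//B3LYP-D3(BJ)/def2-SVP in the gas phase.

And ωB97M-V/def2-TZVP? Its single points yield a 45.3 kcal/mol barrier in electronic energy above the separated molecules at ωB97M-V/def2-TZVP//B3LYP-D3(BJ)/def2-SVP in the gas phase.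

How far does each of these two stand from the geometry's own level? In electronic energy in the gas phase, the change from B3LYP-D3(BJ)/def2-SVP to M06-2X/def2-TZVP//B3LYP-D3(BJ)/def2-SVP raises the barrier, counted from the separated molecules, by 7.1 kcal/mol. For the remaining level, in electronic energy in the gas phase, the change from B3LYP-D3(BJ)/def2-SVP to ωB97M-V/def2-TZVP//B3LYP-D3(BJ)/def2-SVP raises the barrier, counted from the separated molecules, by 7.8 kcal/mol.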